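Start at the reactant end of the path, with the two partners as drawn on the left of the arrow: `C/[CH:9]=[N+:8](/C)[O-:2].CC(=O)[C:3](C)=[CH2:6]>>CC(=O)[C@@:3]1(C)[C@H:9](C)[N:8](C)[O:2][CH2:6]1`. The step drawn here, read from left to right, is a 1,3-dipolar cycloaddition of a nitrone to an alkene.

One partner is a chain of three atoms, C9, N8 and O2. C9 carries a methyl group and one hydrogen and is double-bonded to N8. N8 carries the formal plus charge and a methyl group of its own, and O2, bonded to N8 alone, carries the formal minus charge. The other partner has a carbon-carbon double bond between C3 and C6. C6 is a bare methylene end, and C3 carries a methyl group and an acetyl group.

Reading across the arrow, two bonds form: C9-C3 and O2-C6. C9-N8 drops to a single bond, and so does C3-C6. The formal charges are gone on the right. The drawn product has a five-membered ring running through O2, N8, C9, C3 and C6. C3 now has four carbon neighbours: the acetyl carbon, its methyl carbon, C9 and C6. O2 ends up with two neighbours, N8 and C6.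

What the drawing leaves open is what the step costs in energy and where on the path its top lies. The transition state in the calculation is endo, with the acetyl carbonyl group s-cis to the C3-C6 double bond and the reacting atoms in a ring of five atoms.

Two conventions come first. The bond orders are of Wiberg's kind, in the IAO basis and the charges are IAO charges. Unless something else is named, an energy here is an electronic energy at B3LYP-D3(BJ)/def2-SVP in the gas phase and a barrier is counted from the complex of the two partners.

Look at the pairs C9 with C3 and O2 with C6: at 3% of the stretch of the path in which the bonds change, the electronic energy at B3LYP-D3(BJ)/def2-SVP in the gas phase is 3.5 kcal/mol above the complex of the two partners, with C9-C3 at 2.95 Å (bond order 0.04), O2-C6 at 2.40 Å (0.10).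

What does the step cost in energy? The climb comes out as a barrier that comes to 14.7 kcal/mol above the complex of the two partners, in electronic energy at B3LYP-D3(BJ)/def2-SVP in the gas phase. Beside that figure stands a barrier that comes to 17.4 kcal/mol above the complex of the two partners, in electronic energy at ωB97M-V/def2-TZVP//B3LYP-D3(BJ)/def2-SVP in the gas phase.

Where does the transition state lie? The transition state lies at 52% of the stretch of the path in which the bonds change.

And how far have the two forming bonds come there: early, central or late? At the transition state the two forming bonds stand, on average, at 43% of their change in bond order; under 40% counts as early and over 60% as late, so it is central; the per cent of the stretch measures something else, the place on the way. The path runs in one stage.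

Now look again at C9-C3 and O2-C6: at 97% of the stretch of the path in which the bonds change, the electronic energy at B3LYP-D3(BJ)/def2-SVP in the gas phase is 7.1 kcal/mol below the complex of the two partners, with C9-C3 at 1.76 Å (bond order 0.82), O2-C6 at 1.46 Å (0.93).

The path goes on beyond the point at 97% of that stretch: the energy there is still 6.6 kcal/mol above the minimum at the product end of the path. For the whole step the calculation gives a -13.7 kcal/mol reaction energy between the minima at the two ends of the path, in electronic energy at B3LYP-D3(BJ)/def2-SVP in the gas phase.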